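What can be read from the drawings before any energy is asked for? In `COc1ccc([CH:2]=[N+:4]=[N-:6])cc1` the carbon C2 bears one hydrogen and the ring that carries the methoxy group, and it is joined through N4 to the end nitrogen N6. In `FC(F)(F)[C:9]#[CH:5]` the carbon C9 holds the trifluoromethyl group, while C5 has only a hydrogen. Two new bonds close the ring of `COc1ccc([C@H:2]2[N:4]=[N:6][CH:5]=[C:9]2C(F)(F)F)cc1`: C2-C9 forms and N6-C5 forms. The reacting atoms make a ring of five at the saddle point.

The forecaster reasoned that the methoxy group pushes electron density onto C2 and that the trifluoromethyl group makes the alkyne a willing taker. It reasoned that this pairing leaves a small orbital gap, so the barrier should be low for a cycloaddition. For the reaction energy it expected a strong release from the trade of two pi bonds for two sigma bonds. That release should be trimmed, it thought, by the aryl group's lost conjugation and by a product ring without special stabilisation.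

What must be fixed before a height means anything? The convention: unless something else is named, an energy here is an electronic energy at ωB97M-V/def2-TZVP on geometries from B3LYP-D3(BJ)/def2-SVP in the gas phase, and a barrier is counted from the separated molecules. On that footing the calculation gives a barrier of 9.2 kcal/mol in electronic energy above the separated molecules at ωB97M-V/def2-TZVP//B3LYP-D3(BJ)/def2-SVP in the gas phase. The blind forecast of 9.0 kcal/mol for the barrier in electronic energy above the separated molecules at ωB97M-V/def2-TZVP//B3LYP-D3(BJ)/def2-SVP in the gas phase came out 0.2 kcal/mol too low, which counts as a hit. As to the energy of the whole step, the blind forecast of -45.0 kcal/mol for the reaction energy in electronic energy between the separate, relaxed molecules of the two sides at ωB97M-V/def2-TZVP//B3LYP-D3(BJ)/def2-SVP in the gas phase came out 14.1 kcal/mol too high.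

Which kind of energy is meant? For the vibrational ground level, going from electronic energy to electronic energy with zero-point energy at B3LYP-D3(BJ)/def2-SVP in the gas phase moves the barrier, counted from the separated molecules, by 0.8 kcal/mol, which counts as about the same. The enthalpy of activation is the gap in heat content between the saddle point and its starting point, thermal energy of motion included. Here going from electronic energy to enthalpy at B3LYP-D3(BJ)/def2-SVP in the gas phase moves the barrier, counted from the separated molecules, by 0.5 kcal/mol, which counts as about the same. Free energy is another matter: going from electronic energy to free energy (harmonic, 1 atm) at B3LYP-D3(BJ)/def2-SVP in the gas phase raises the barrier, counted from the separated molecules, by 12.8 kcal/mol. With the low modes treated after Grimme and the standard state changed, the saddle point stands at a barrier of 21.5 kcal/mol in free energy (low modes after Grimme, 1 M) above the separated molecules at ωB97M-V/def2-TZVP//B3LYP-D3(BJ)/def2-SVP in the gas phase.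

And from where is the count made? The two partners can settle into a complex, and from there the climb is a barrier of 14.0 kcal/mol in electronic energy above the complex of the two partners at ωB97M-V/def2-TZVP//B3LYP-D3(BJ)/def2-SVP in the gas phase.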